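What is the barrier of the step `OC[C@@H]1[C@@H]2C[N:5](Cc3ccccc3)[C@@H](c3ccccn3)[C@@H]2[C@H]1N(CC)CC.c1c(F)ccc([CH2:4][Br:6])c1>>CCN(CC)[C@H]1[C@H](CO)[C@@H]2C[N@+:5](Cc3ccccc3)([CH2:4]c3ccc(F)cc3)[C@@H](c3ccccn3)[C@@H]21.[Br-:6]`, and what lengths do the two changing bonds have at the saddle point? The forecaster could see the structures, the bonds that change, the level and the medium, and it could see no calculated number. The change drawn is an SN2 attack on an alkyl halide by a tertiary amine. In the drawn reactants N5 is a ring nitrogen with three carbon neighbours, and C4 is the methylene carbon that carries Br6 and the fluorinated ring. N5-C4 forms and C4-Br6 breaks. In the product N5 bears a formal positive charge, and Br6 is bromide.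

The forecaster reasoned that two neutral partners become an ion pair. It judged that the separating charge should be poorly stabilised. It thought this the main reason for the height of the barrier. Attraction inside the developing pair should offset that cost, and the polarisability of the large substrate should do the same. The forecaster expected the ring on C4 to help by conjugating with that carbon at the saddle point. The forecaster argued that the benzyl group, the fused ring and the pyridyl-bearing neighbour should make N5 a hindered nucleophile. That cost should raise the barrier and lengthen the forming bond. The forecaster judged these effects together to arrive at one value for the barrier. The forecaster expected bromide to have moved off C4 in the transition state because charge separation should be costly. It reasoned that the benzylic carbon should tolerate this. The forecaster expected C4-Br6 to be stretched beyond its length in the reactant, and it expected N5-C4 to remain longer than in the product.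

Now the calculation. The source of the structures and energies is OrbMol v2 (a neural network potential). Values are gas-phase electronic energy, counted from the complex of both partners, except where stated. For this step the calculation arrives at a barrier that comes to 25.6 kcal/mol. The blind forecast of 20.0 kcal/mol for the barrier lies 5.6 kcal/mol under the calculated value. A single starting conformer lies behind the barrier.

Next come the two bonds. GFN2-xTB yielded charges and Wiberg bond orders. The saddle point carries N5-C4 with a bond order of 0.33 at the saddle and C4-Br6 with a bond order of 0.46. The breaking bond appears in the reactant with C4-Br6 of length 1.97 Å at the start of the path. The computed saddle point has a C4-Br6 separation of 2.58 Å at the saddle. The guess of 2.50 Å for C4-Br6 is 0.08 Å shorter than the calculated value. The forming bond appears in the product with an N5-C4 distance of 1.52 Å at the path's product end. The saddle point has N5-C4 at 2.02 Å at the saddle. The forecast of 2.10 Å for N5-C4 is 0.08 Å longer than the calculated value. The potential aims to copy ωB97M-V/def2-TZVPD.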